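`COC/[C:8](C)=[S+:6]/[O-:9].FC(F)(F)[C:4]#[CH:1]`

Notes on the sulfine and the alkyne, reading the structures before anything else. Left partner: C8 carries a methyl group and a methoxymethyl group and is double-bonded to S6. S6 carries O9, with the positive formal charge drawn on S6 and the negative one on O9. C8 has no hydrogen on it, and S6 has nothing on it beyond C8 and O9. Right partner: a terminal alkyne, the trifluoromethyl group on C4 and a hydrogen on C1.

The step as drawn: `COC/[C:8](C)=[S+:6]/[O-:9].FC(F)(F)[C:4]#[CH:1]>>COC[C@@:8]1(C)[S:6][O:9][CH:1]=[C:4]1C(F)(F)F`

The step drawn here, read from left to right, is a 1,3-dipolar cycloaddition of a sulfine (a thiocarbonyl oxide) to an alkyne.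

Reading the right-hand side now. The product ring has five atoms, in the order C8, S6, O9, C1, C4, and two new bonds close it: C8-C4 and O9-C1. The trifluoromethyl group stays on C4, so C8 bonds to the substituted alkyne carbon and O9 to the terminal one. Each end of the unit C8, S6, O9 gets one new bond, and the middle atom S6 gets none. Each alkyne carbon also gets one new bond. C8-S6 drops to a single bond. C4-C1 is drawn triple on the left and double in the ring. C8 ends up with four different neighbours: methyl, methoxymethyl, S6 and C4. The product is drawn with a set configuration at that carbon.

Two things are open. Where along the path does the transition state lie? And do C8-C4 and O9-C1 change together or one after the other?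

For the numbers from here on, barriers are counted from the complex of the two partners; unless something else is named they are given in electronic energy, in the gas phase, at B3LYP-D3(BJ)/def2-SVP. The charges are IAO charges and the bond orders are of Wiberg's kind, in the IAO basis.

Take the two gaps on the climb, C8-C4 and O9-C1: at 26% of the stretch of the path in which the bonds change the electronic energy at B3LYP-D3(BJ)/def2-SVP in the gas phase is 16.4 kcal/mol above the complex of the two partners, with C8-C4 at 2.49 Å (bond order 0.16), O9-C1 at 2.15 Å (0.23).

Next stop is the top of the climb, the saddle point, with the same two gaps in view. The transition state comes at 37% of the stretch of the path in which the bonds change. Judged by how far the bond changes have come, the transition state is early. The climb to the transition state comes out as a barrier of 18.0 kcal/mol in electronic energy above the complex of the two partners at B3LYP-D3(BJ)/def2-SVP in the gas phase. For the same saddle point the calculation also has a barrier of 25.6 kcal/mol in electronic energy above the complex of the two partners at ωB97M-V/def2-TZVP//B3LYP-D3(BJ)/def2-SVP in the gas phase.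

And the new carbon-carbon and carbon-oxygen bonds at that saddle point? At the transition state, O9-C1 and C8-C4 are about equally far along. Taking each bond alone, C8-C4 is half changed at 52% of the stretch of the path in which the bonds change, and O9-C1 is half changed at 49% of that stretch. Along the path the bonds change in one stage.

Now the far side of the saddle point, with C8-C4 and O9-C1 still the bonds to read. At 99% of the stretch of the path in which the bonds change the electronic energy at B3LYP-D3(BJ)/def2-SVP in the gas phase is 38.8 kcal/mol below the complex of the two partners, with C8-C4 at 1.65 Å (bond order 0.93), O9-C1 at 1.37 Å (1.08). At 99% of that stretch the path is not yet at its end: the energy there lies 20.4 kcal/mol above the minimum at the product end of the path. The step has a reaction energy in electronic energy between the minima at the two ends of the path at B3LYP-D3(BJ)/def2-SVP in the gas phase that comes to -59.2 kcal/mol. The def2-SVP basis is too small for the bonds of oxidised sulfur. This step's reaction energy is better taken from ωB97M-V/def2-TZVP, which on the same geometries gives -49.1 kcal/mol.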